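What does the cycloaddition of a nitrone to a terminal alkyne change when a 3-furyl group on the carbon next to the alkyne is exchanged for a methoxymethyl group? The 3-furyl member runs as drawn: `c1ccc([N+:9](=[CH2:4])[O-:8])cc1.c1cc(C[C:5]#[CH:2])co1>>c1ccc([N:9]2[CH2:4][CH:2]=[C:5](Cc3ccoc3)[O:8]2)cc1`. The nitrone `[CH2:4]=[N+:9]([O-:8])c1ccccc1` is common to both members, with a phenyl group on N9, a methylene end at C4 and the formal negative charge on O8. The alkyne is `[CH:2]#[C:5]Cc1ccoc1` in the 3-furyl member and `[CH:2]#[C:5]CCOC` in the methoxymethyl member. In both alkynes C2 bears a hydrogen and C5 bears a methylene carbon. The varied group stands on that methylene carbon, so it sits on no reacting atom and one carbon further off from C5. Two bonds form, C4-C2 and O8-C5, while C4-N9 drops to a single bond and C2-C5 drops from a triple to a double bond. The product holds a ring of five atoms: N9, C4, C2, C5 and O8.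

The forecaster reasoned that the methoxymethyl member would behave as a plain alkyl alkyne. It argued that a dispersion contact between the furan ring and the phenyl ring should outweigh the marginal electron richness of the 3-furyl member. The forecaster expected the two barriers to lie close together, with the 3-furyl member slightly below the methoxymethyl member.

Energies are given in electronic energy at ωB97M-V/def2-TZVP//B3LYP-D3(BJ)/def2-SVP in the gas phase and a barrier is counted from the separated molecules, unless something else is named. On the order of the two members: the blind forecast that the 3-furyl member would have the lower barrier holds: the barrier in electronic energy above the separated molecules at ωB97M-V/def2-TZVP//B3LYP-D3(BJ)/def2-SVP in the gas phase for the 3-furyl member, 7.1 kcal/mol, is lower than that for the methoxymethyl member, 10.5 kcal/mol. The blind forecast of 1.2 kcal/mol for the gap by which the 3-furyl member would lie below the other, both barriers taken in electronic energy above the separated molecules at ωB97M-V/def2-TZVP//B3LYP-D3(BJ)/def2-SVP in the gas phase, came out 2.2 kcal/mol too small. Written as one difference between the two members, the barrier in electronic energy above the separated molecules at ωB97M-V/def2-TZVP//B3LYP-D3(BJ)/def2-SVP in the gas phase of the 3-furyl member lies 3.4 kcal/mol below that of the methoxymethyl member.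

The transition state of each member holds a ring of five reacting atoms. C5 carries the changed chain, and O8-C5 is the bond to look at there. C2 carries only its hydrogen, and C4-C2 closes at that end. By bond order is meant the Wiberg bond order in the IAO basis, by charge the IAO charge, at B3LYP-D3(BJ)/def2-SVP. For the position on the path, the transition state is early in both members. Bond by bond and atom by atom, the two members are about the same in the share of its change in bond order that C4-C2 has made, the share of its change in bond order that O8-C5 has made, the charge on C4, the charge on O8, the charge on C2 and the charge on C5, all at the transition state.

The step ends in `C1=C(Cc2ccoc2)ON(c2ccccc2)C1` for the 3-furyl member and in `COCCC1=CCN(c2ccccc2)O1` for the methoxymethyl member. Between these two ends, the reaction energy in electronic energy between the separate, relaxed molecules of the two sides at ωB97M-V/def2-TZVP//B3LYP-D3(BJ)/def2-SVP in the gas phase for the methoxymethyl member, -53.6 kcal/mol, is higher than that for the 3-furyl member, -57.6 kcal/mol. The two transition states carry a second pair of barriers as well, and there the barrier in electronic energy above the separated molecules at B3LYP-D3(BJ)/def2-SVP in the gas phase for the methoxymethyl member, 4.9 kcal/mol, is higher than that for the 3-furyl member, 1.6 kcal/mol.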